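Notes to self, starting with the groups on the reacting atoms, read off the drawing: `C/[C:9](=[N:5]\C1CC1)[N-:2][N+:4]#[C:7]c1cc(F)cc(F)c1>>C[c:9]1[n:5](C2CC2)[c:7](-c2cc(F)cc(F)c2)[n:4][n:2]1`. The step drawn here, read from left to right, is a ring closure of an N-imidoyl nitrile imine to a 4H-1,2,4-triazole. C7 carries a phenyl ring with two fluorines, each meta to the point of attachment. C9 carries a methyl group, and N5 carries a cyclopropyl group. Of the three nitrogens, N5 alone bears a carbon group outside the chain of reacting atoms. That chain in `C/[C:9](=[N:5]\C1CC1)[N-:2][N+:4]#[C:7]c1cc(F)cc(F)c1` runs N5, C9, N2, N4, C7. N5 is double-bonded to C9, C9 is singly bonded to N2, N2 is singly bonded to N4, and N4 is triple-bonded to C7. Formal charges are drawn on the two middle nitrogens: minus on N2, plus on N4. They cancel, so the molecule is neutral overall. The two ends of the chain are N5 and C7, and the one new bond is C7-N5, which closes the chain. C9-N5 drops to a single bond. N2-C9 rises to a double bond. C7-N4 is drawn triple on the left and double on the right. What is new in `C[c:9]1[n:2][n:4][c:7](-c2cc(F)cc(F)c2)[n:5]1C1CC1` is a five-membered ring of three nitrogens and two carbons, with N5 now bonded to both ring carbons and no formal charge left on any atom. In this class one molecule passes through the saddle point; its barriers here are measured from the reactant at its lowest located minimum, at B3LYP-D3(BJ)/def2-SVP, gas phase, on that level's own geometries and harmonic frequencies. Zero-point energy is what a molecule's vibrations keep at absolute zero; a barrier takes in its change from starting point to saddle point. -0.3 kcal/mol: that is the correction of this step, whose barrier is 4.9 kcal/mol in electronic energy and 4.6 kcal/mol with zero-point energy. In the 65 steps counted for this class the median correction is -0.5 kcal/mol, four in five from -0.6 kcal/mol to -0.4 kcal/mol; this step's correction lies over that range. For a further step of the class: its electronic barrier less 0.5 kcal/mol, margin 0.1 kcal/mol: enough in at least four of five counted steps. For this step the median correction gives 4.4 kcal/mol, the computed barrier 4.6 kcal/mol: a gap of 0.2 kcal/mol, outside the margin.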